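`COC(=O)c1ccc([C:2]#[N+:9][CH-:5][C:6](C)=[CH2:1])cc1>>COC(=O)c1ccc([C:2]2=[N:9][CH:5]=[C:6](C)[CH2:1]2)cc1`

`C[C:6](=[CH2:1])[CH-:5][N+:9]#[C:2]CC#N>>C[C:6]1=[CH:5][N:9]=[C:2](CC#N)[CH2:1]1`

Each of the two reactions drawn here, read from left to right, is a 1,5-electrocyclisation of a C-vinyl nitrile ylide.

The reacting chain is the same in the 4-(methoxycarbonyl)phenyl member and the cyanomethyl member. Each reactant has a nitrile carbon, C2, triple-bonded to N9. As drawn, N9 bears the positive charge and is joined to C5, a carbon with one hydrogen that bears the negative charge. C5 is joined to C6, which carries a methyl group and is double-bonded to the methylene end, C1.

The chain closes when its two ends meet: the new bond C2-C1 forms, and it is the one bond drawn as forming. No bond is drawn as breaking outright. C6-C1 drops to a single bond, and C5-C6 rises to a double bond. C2-N9, drawn triple in each reactant, is drawn double in each product. Both formal charges are gone from the drawn products.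

The one group that is changed sits on C2, an atom at one end of the new bond. In the 4-(methoxycarbonyl)phenyl member, C2 carries a benzene ring directly, with a methyl ester at the ring position opposite C2. In the cyanomethyl member, C2 carries a methylene carbon that holds a cyano group.

Each product is a five-membered ring of four carbons and one nitrogen, with the changed group on C2, the methyl group on C6, and C1 as the ring methylene between them.

A gap is called only where it is larger than 1.0 kcal/mol; all barriers here are electronic energies from one level, B3LYP-D3(BJ)/def2-SVP; both members' barriers are counted from the reactant at its lowest located minimum; one set of geometries, from the gas phase, serves both media.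

In the gas phase the barrier is 12.6 kcal/mol for the 4-(methoxycarbonyl)phenyl member and 15.2 kcal/mol for the cyanomethyl member: the two lie 2.6 kcal/mol apart, and the 4-(methoxycarbonyl)phenyl member has the lower barrier.

The 4-(methoxycarbonyl)phenyl member comes to a barrier of 12.7 kcal/mol in a conductor-like polarizable continuum model of toluene, the cyanomethyl member to one of 15.0 kcal/mol: the two lie 2.3 kcal/mol apart, and the 4-(methoxycarbonyl)phenyl member has the lower barrier.

The change from the gas phase to the conductor-like model of toluene moves the 4-(methoxycarbonyl)phenyl member's barrier by +0.1 kcal/mol and the cyanomethyl member's by -0.2 kcal/mol; the gap between the two, counted as the cyanomethyl member's barrier less the 4-(methoxycarbonyl)phenyl member's, changes from +2.6 kcal/mol to +2.3 kcal/mol, by 0.3 kcal/mol.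

With 117 pairs of 104 reactions of this class counted, a gap moves by 0.1 kcal/mol in the median where a barrier moves by 0.2 kcal/mol (sizes alone), and by 0.3 kcal/mol or less in eight pairs of ten; the order that is called in the gas phase, in 58 pairs, stands in the conductor-like model of toluene in 54, is turned round in none and is too close to call in 4; this pair is among those counted.

As for a further pair of this class, the gap in the conductor-like model of toluene is estimated as the gap in the gas phase, plus or minus 0.3 kcal/mol in eight cases of ten; a single barrier is another matter: its median move, 0.2 kcal/mol, is at least twice the gap's, 0.1 kcal/mol; none of these numbers says how accurate the continuum model is.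

This pair's own move of the gap, 0.3 kcal/mol, lies within the 0.3 kcal/mol that covers eight cases of ten; the order of the two holds, with the 4-(methoxycarbonyl)phenyl member the lower in the gas phase as in the conductor-like model of toluene.

How often such an estimate holds was counted on some computed cases of the class; for further cases it may hold less often.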